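Two bonds have to be broken, and no new pair of atoms has to be joined, in `C[C:4]1=[C:6](c2ccccn2)[N:8](C)[C:5](=[O:1])[C:2]1=O>>C[C:4](/[C:6](c1ccccn1)=[N:8]/C)=[C:2]=O.[C-:5]#[O+:1]`: N8-C5 and C5-C2. As drawn, from left to right, this step is a loss of carbon monoxide from a pyrrole-2,3-dione to an imidoylketene. The reactant `C[C:4]1=[C:6](c2ccccn2)[N:8](C)[C:5](=[O:1])[C:2]1=O` is built on a five-membered ring of N8, C5, C2, C4 and C6. C5 and C2 are neighbouring carbonyl carbons of that ring: C5 carries the oxygen O1 and stands between N8 and C2, while C2 carries an unlabelled carbonyl oxygen and stands between C5 and C4. C4 and C6 share the double bond of the ring. C4 bears a methyl group. C6 bears a pyridine ring, attached through the carbon next to the pyridine nitrogen, and is bonded to N8. N8 has three single bonds, to C5, to C6 and to a methyl group of its own. Both bonds that break end at C5, so C5 leaves the ring with O1 attached, and one reactant molecule gives two product molecules. The remaining four ring atoms open into the chain C2, C4, C6, N8. In `C/[N:8]=[C:6](/[C:4](C)=[C:2]=O)c1ccccn1`, N8-C6 rises to a double bond, C4-C6 drops to a single bond and C2-C4 rises to a double bond, which leaves C2 doubly bonded to both C4 and its oxygen. C5-O1, a double bond in the reactant, is a triple bond in `[C-:5]#[O+:1]`, with a formal negative charge on C5 and a formal positive charge on O1. No bond of the pyridine ring or of either methyl group changes. The geometries come from B3LYP-D3(BJ)/def2-SVP; the barriers, electronic energies in the gas phase, count from the reactant at its lowest located minimum. Between B3LYP/def2-SVP and B3LYP-D3(BJ)/def2-SVP this step's barrier moves by -0.6 kcal/mol: from 52.8 kcal/mol to 52.2 kcal/mol. That move has a median of -0.5 kcal/mol in its class (84 steps computed alike) and runs from -1.0 kcal/mol to -0.1 kcal/mol in eight of ten: this step lies inside that span. A small median move, -0.5 kcal/mol: on a next step of this class computed alike allow for 0.5 kcal/mol around the barrier at B3LYP/def2-SVP with the median added: so near the sum came to the barrier at B3LYP-D3(BJ)/def2-SVP in eight of ten or more of these steps. Held against this step: the sum, 52.3 kcal/mol, lies 0.1 kcal/mol from the barrier at B3LYP-D3(BJ)/def2-SVP, 52.2 kcal/mol: inside the allowance.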